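`C[N+:5]([CH-:1][C:2](Cl)=[CH2:4])=[CH2:9]>>C[N:5]1[CH:1]=[C:2](Cl)[CH2:4][CH2:9]1`

`CC(C)(C)[C:2](=[CH2:4])[CH-:1][N+:5](C)=[CH2:9]>>CC(C)(C)[C:2]1=[CH:1][N:5](C)[CH2:9][CH2:4]1`

Taken from left to right as drawn, the one reaction is a 1,5-electrocyclisation of a C-vinyl azomethine ylide and so is the other.

One swap between the two: chlorine on C2 in the chloro member, a tert-butyl group on C2 in the tert-butyl member. Left-hand side in both: an open chain, neutral overall, with a methylene end C4 double-bonded to C2, then C2 singly bonded to C1, which bears the formal negative charge, then C1 bonded to N5, which bears the formal positive charge and is double-bonded to a second methylene end, C9. N5 has a methyl group as well. Right-hand side in both: an uncharged five-membered ring with one double bond. Ring atoms in order: N5, C1, C2, C4, C9. New on the right: the C9-C4 bond, which closes the ring. C1-C2 rises to a double bond; C2-C4 drops to a single bond; N5-C9 drops to a single bond. Nothing is broken outright, and the two formal charges are gone. Where the group sits: on C2 on both sides, so directly on an atom whose bonds change, and next to C4, one end of the new bond.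

Lower means more negative or less positive, and a lower member is named only where the two differ by more than 1.0 kcal/mol; either member's reaction energy is a difference between the reactant and the product, each at its lowest located minimum: right-hand side less left-hand side; the structures of reactants and products were optimised once, at B3LYP-D3(BJ)/def2-SVP, and their harmonic frequencies come from that level too; the level B3LYP-D3(BJ)/def2-SVP and the gas phase are common to the four reaction energies; in the zero-point-corrected energy each molecule's electronic energy is raised by the zero-point energy of its harmonic vibrations.

In electronic energy the reaction energy of the chloro member is -36.3 kcal/mol and that of the tert-butyl member -41.7 kcal/mol: the tert-butyl member is lower in reaction energy by 5.4 kcal/mol.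

For the reaction energy in the zero-point-corrected energy the calculation returns -34.2 kcal/mol for the chloro member and -40.1 kcal/mol for the tert-butyl member, so that the tert-butyl member lies 5.9 kcal/mol lower.

The difference, the tert-butyl member's reaction energy less the chloro member's, is itself a reaction energy: that of a formal exchange, the tert-butyl member's reaction run forwards and the chloro member's run backwards.

The chloro member's reaction energy shifts by +2.1 kcal/mol between electronic energy and the zero-point-corrected energy; the tert-butyl member's shifts by +1.6 kcal/mol; that takes the difference from -5.4 kcal/mol to -5.9 kcal/mol: a change of 0.5 kcal/mol.

The count for this class covers 122 pairs built from 78 reactions: by size, reaction energies shift by 2.1 kcal/mol in the median and differences change by 0.2 kcal/mol; eight in ten differences change by no more than 0.5 kcal/mol; 107 pairs can be ranked in electronic energy, and in the zero-point-corrected energy the ranking is unchanged in 103, reversed in none and lost, as too close, in 4; this pair is part of that count.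

Given a further pair from this class, carry the difference in electronic energy over unchanged; eight times out of ten the difference in the zero-point-corrected energy lies within 0.5 kcal/mol of that; of the 107 ranked pairs the ranking survives in 103; for a single reaction energy the median shift is 2.1 kcal/mol, two times the difference's 0.2 kcal/mol or more; the accuracy of the harmonic treatment is not what these counts test.

Carried over unchanged, this pair's difference would be off by 0.5 kcal/mol, within the 0.5 kcal/mol allowed; and the tert-butyl member keeps the lower reaction energy from electronic energy to the zero-point-corrected energy.

How often such an estimate holds was counted on some computed cases of the class; for further cases it may hold less often.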